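`C/[N:4]=[CH:3]/[CH-:9][N+:5]#[C:7]c1ccc(Br)cc1`

In the open-chain reactant, C7 carries a para-bromophenyl group and is triply bonded to N5, the atom with the formal positive charge. N5 is joined to C9, the carbon with the formal negative charge. C9 is joined to C3, and C3 is doubly bonded to N4, which carries the methyl group. C3 and C9 each bear one hydrogen, and each keeps it in the product. The step is drawn as `C/[N:4]=[CH:3]/[CH-:9][N+:5]#[C:7]c1ccc(Br)cc1>>C[n:4]1[cH:3][cH:9][n:5][c:7]1-c1ccc(Br)cc1`. The step drawn here, read from left to right, is a ring closure of a C-imidoyl nitrile ylide to an imidazole. The atoms C7 and N4 stand at the two ends of the chain, and C7-N4 is the new bond. The product holds a five-membered ring. In that ring as drawn, C9-C3 rises to a double bond, N5-C7 drops from a triple to a double bond and C3-N4 drops to a single bond.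

How high is the saddle point that separates these two structures? From which starting point is that height counted, and how far does the number move when the starting point moves? How far does it move between levels of theory on one set of geometries? The level is ωB97M-V/def2-TZVP//B3LYP-D3(BJ)/def2-SVP in the gas phase, the energies are given in electronic energy and a barrier is counted from the reactant at its lowest located minimum, unless something else is named. The step has a 2.6 kcal/mol barrier at ωB97M-V/def2-TZVP//B3LYP-D3(BJ)/def2-SVP in the gas phase, in electronic energy, above the reactant at its lowest located minimum.

The reactant is a single molecule, so the count has no pair of partners to start from. What, then, does a second starting point give? The same saddle point also stands as a 0.8 kcal/mol barrier at ωB97M-V/def2-TZVP//B3LYP-D3(BJ)/def2-SVP in the gas phase, in electronic energy, above the minimum at the reactant end of the path.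

What do other levels of theory make of the same structures? One set of structures, the saddle point and the minima on both sides as optimised at B3LYP-D3(BJ)/def2-SVP, gives a barrier in electronic energy above the reactant at its lowest located minimum in the gas phase of 2.0 kcal/mol at B3LYP-D3(BJ)/def2-SVP, 2.5 kcal/mol at M06-2X/6-31G(d), 1.6 kcal/mol at PBE0-D3(BJ)/def2-TZVP and 2.6 kcal/mol at ωB97M-V/def2-TZVP. Each of two levels can then be placed beside the level of the geometries. Set against B3LYP-D3(BJ)/def2-SVP, M06-2X/6-31G(d)//B3LYP-D3(BJ)/def2-SVP moves the barrier, counted from the reactant at its lowest located minimum, by 0.5 kcal/mol: the two values count as about the same; both barriers are in electronic energy in the gas phase. In the same way, set against B3LYP-D3(BJ)/def2-SVP, PBE0-D3(BJ)/def2-TZVP//B3LYP-D3(BJ)/def2-SVP moves the barrier, counted from the reactant at its lowest located minimum, by 0.4 kcal/mol: the two values count as about the same; both barriers are in electronic energy in the gas phase.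

Where does the step lead once the ring has closed? The step has a reaction energy of -59.2 kcal/mol at B3LYP-D3(BJ)/def2-SVP in the gas phase, in electronic energy, between the minima at the two ends of the path. The same step shows a reaction energy of -68.0 kcal/mol at ωB97M-V/def2-TZVP//B3LYP-D3(BJ)/def2-SVP in the gas phase, in electronic energy, between the minima at the two ends of the path.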